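On seeing the structures, the forecaster reasoned that the step would be an internal shift of the isopropyl group from nitrogen to carbon. The drawn structures give the frame for this. The reactant `C[C-:1]=[N+:9]=[C:3](C)[NH:8][CH:5](C)C` bears a formal negative charge on C1 and a formal positive charge on N9, and the isopropyl carbon C5 is bonded to N8. The product `[H]/[N:8]=[C:3](C)/[N:9]=[C:1](/C)[CH:5](C)C` is drawn without formal charges, and in it C5 is bonded to C1. Between the two pictures C5-C1 forms and C5-N8 breaks. The atoms C1, N9, C3, N8 and C5 make up a ring of five atoms at the transition state.

The forecaster pictured a displacement at C5, in which the carbanionic C1 would attack while the nitrogen N8 departs. It reasoned that the reactant should be high in energy and that the product should gain by the loss of the charges, so the barrier was expected to be lowered by this gain. The forecaster argued that a secondary carbon with two methyl groups should be an unwilling centre for such a displacement. It thought that a five-membered ring could not offer a collinear arrangement of the attacking carbon, C5 and the departing nitrogen, so both partial bonds were expected to be long. The forecaster judged that the new bond to carbon would be the longer of the two and that the bond to nitrogen would be stretched to a smaller extent. The forecaster concluded that making and breaking would each be roughly equally advanced, so the transition state should be central.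

The geometry of the saddle point comes next: the calculation gives lengths of 2.58 Å for C5-C1 and 2.12 Å for C5-N8 at the transition state. For what follows, by bond order is meant the Wiberg bond order in the IAO basis, by charge the IAO charge, at B3LYP-D3(BJ)/def2-SVP on the data set's geometries. The calculation assigns a bond order of 0.33 for C5-C1 at the transition state and a bond order of 0.42 for C5-N8. On how far each of the two has changed: C5-C1 has made 34% of its change in bond order, and C5-N8 has made 58% of its change in bond order. Breaking thus runs ahead of making, whereas the forecaster had expected the two to be roughly equally advanced. Over both bonds, the two forming and breaking bonds have made 46% of their change in bond order on average. The flanking bonds of the ring take part as well, and the calculation gives a bond order of 1.54 for C3-N8 and a bond order of 1.26 for C3-N9.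

The question of height remains. Here energies are given in electronic energy at B3LYP-D3/TZVP in the gas phase, unless something else is named, and a barrier is counted from the reactant as the data set optimised it on its own. The energies are the RGD1 data set's own, at B3LYP-D3/TZVP; the set assigned the saddle point to this reaction with a trained classifier and reports no path followed from it at a DFT level; bond orders and charges are ours, at B3LYP-D3(BJ)/def2-SVP on the data set's geometries. For the forward direction the calculation gives a barrier of 52.1 kcal/mol in electronic energy at B3LYP-D3/TZVP in the gas phase (above the reactant as the data set optimised it on its own). The balance between the two sides is a reaction energy in electronic energy at B3LYP-D3/TZVP in the gas phase (between the molecules of the two sides, each as the data set optimised it on its own) that comes to -37.4 kcal/mol. For the way back the calculation gives a reverse barrier of 89.5 kcal/mol in electronic energy at B3LYP-D3/TZVP in the gas phase (above the product as the data set optimised it on its own).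

The verdicts can now be taken item by item. On the forming bond: the blind forecast of 2.20 Å for C5-C1 at the transition state is 0.38 Å shorter than the calculated value. On the breaking bond: the forecast of 1.95 Å for C5-N8 is 0.17 Å shorter than the calculated value. On the position of the saddle point: the blind forecast that the transition state would be central holds: the transition state is central. On the height: the blind forecast of 30.0 kcal/mol for the barrier in electronic energy at B3LYP-D3/TZVP in the gas phase (above the reactant as the data set optimised it on its own) lies 22.1 kcal/mol under the calculated value.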